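The bonds to make and break can be read straight off the drawn reaction, `CCC[C:2]#[N+:7][S-:9].C[C:6]#[C:3]C=O>>CCC[c:2]1[n:7][s:9][c:6](C)[c:3]1C=O`. As drawn, from left to right, this step is a 1,3-dipolar cycloaddition of a nitrile sulfide to an alkyne.

Two new bonds have to be made, C2-C3 and S9-C6, and the drawing shows no pair of atoms coming apart. On the left stand two separate molecules. One is the nitrile sulfide, a chain of C2, N7 and S9, with a triple bond C2-N7, a formal plus charge on N7 and a formal minus charge on S9. S9 has N7 as its one neighbour there, and C2 carries a straight propyl chain. The other partner is a small alkyne that ends in an aldehyde: C3 and C6 are its two triple-bonded carbons, C3 carries the aldehyde group and C6 carries a methyl group. Neither alkyne carbon bears a hydrogen. On the right stands a single uncharged molecule built on a five-membered ring, and the old triple bonds C2-N7 and C3-C6 are now ring bonds in it. The ring runs from C2 to N7, on to S9, to C6, to C3 and back to C2.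

Reaction energies are differences between the separate, relaxed molecules of the two sides; both levels are run on one set of geometries, from B3LYP-D3(BJ)/def2-SVP; the energies are electronic, in the gas phase. This step's reaction energy reads -73.5 kcal/mol at B3LYP/def2-SVP and -83.1 kcal/mol at B3LYP-D3(BJ)/def2-SVP: the reaction energy shifts by -9.6 kcal/mol. Within the class, over 396 counted steps, the shift has its median at -8.8 kcal/mol; -10.6 kcal/mol to -7.0 kcal/mol holds eight of ten; among those counted, this step lies inside that span. For a further step in this class, its reaction energy at B3LYP/def2-SVP less 8.8 kcal/mol stands for the one at B3LYP-D3(BJ)/def2-SVP, give or take 1.8 kcal/mol, as far as that span reaches from the median; it is the shift's spread that the margin measures: how near either level comes to the true value is another matter. On this step: -73.5 kcal/mol less 8.8 kcal/mol gives -82.3 kcal/mol; the calculation at B3LYP-D3(BJ)/def2-SVP has -83.1 kcal/mol; the difference, 0.8 kcal/mol, is inside the margin.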